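`FC(F)(F)c1ccc([N:5]=[N+:9]=[N-:7])cc1.CC(=O)O[CH:6]=[CH2:4]`

I start with the ring. Five atoms take part: N5, N9 and N7 of the azide, C6 and C4 of the alkene. The azide is `FC(F)(F)c1ccc([N:5]=[N+:9]=[N-:7])cc1`, with the aryl group on N5. The alkene is `CC(=O)O[CH:6]=[CH2:4]`, with the acetoxy group on C6 and a methylene end at C4. N5-C6 forms. N7-C4 forms. That closes the ring of `CC(=O)O[C@H:6]1[N:5](c2ccc(C(F)(F)F)cc2)[N:9]=[N:7][CH2:4]1`. C6-C4 drops to a single bond, and N5-N9 drops to a single bond as well.

How high is the saddle point of this step? And what does that height mean once I name the kind of energy? I fix a convention: the level is ωB97M-V/def2-TZVP//B3LYP-D3(BJ)/def2-SVP in the gas phase and the energies are given in electronic energy, unless something else is named; a barrier is counted from the separated molecules.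

With that fixed, I find a barrier of 16.7 kcal/mol in electronic energy above the separated molecules at ωB97M-V/def2-TZVP//B3LYP-D3(BJ)/def2-SVP in the gas phase. That is my reference number.

Now the kind of energy, one rung at a time. Zero-point energy comes next, and I get a barrier of 17.9 kcal/mol in electronic energy with zero-point energy above the separated molecules at ωB97M-V/def2-TZVP//B3LYP-D3(BJ)/def2-SVP in the gas phase. Then the thermal terms: going from electronic energy to enthalpy at B3LYP-D3(BJ)/def2-SVP in the gas phase moves the barrier, counted from the separated molecules, by 0.5 kcal/mol, which counts as about the same. Then free energy, where going from electronic energy to free energy (harmonic, 1 atm) at B3LYP-D3(BJ)/def2-SVP in the gas phase raises the barrier, counted from the separated molecules, by 15.4 kcal/mol. The same saddle point now carries a barrier of 32.1 kcal/mol in free energy (harmonic, 1 atm) above the separated molecules at ωB97M-V/def2-TZVP//B3LYP-D3(BJ)/def2-SVP in the gas phase. What of the low modes? Treated after Grimme, they leave a barrier of 32.7 kcal/mol in free energy (low modes after Grimme, 1 atm) above the separated molecules at ωB97M-V/def2-TZVP//B3LYP-D3(BJ)/def2-SVP in the gas phase.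

The standard state is next. For a dissolved species it is a fixed reference concentration of one mole per litre, whereas a gas is referred to a fixed pressure. On that footing the computed value is a barrier of 30.8 kcal/mol in free energy (low modes after Grimme, 1 M) above the separated molecules at ωB97M-V/def2-TZVP//B3LYP-D3(BJ)/def2-SVP in the gas phase.

Now I keep the geometries and change the level. Side by side, the barrier in electronic energy above the separated molecules in the gas phase, always with the saddle point and the minima on both sides as optimised at B3LYP-D3(BJ)/def2-SVP, comes to 9.9 kcal/mol at B3LYP-D3(BJ)/def2-SVP, 19.3 kcal/mol at M06-2X/def2-TZVP, 18.8 kcal/mol at ωB97X-D/def2-TZVP and 16.7 kcal/mol at ωB97M-V/def2-TZVP. Against the geometry's own level, in electronic energy in the gas phase, the change from B3LYP-D3(BJ)/def2-SVP to M06-2X/def2-TZVP//B3LYP-D3(BJ)/def2-SVP raises the barrier, counted from the separated molecules, by 9.4 kcal/mol. Likewise, in electronic energy in the gas phase, the change from B3LYP-D3(BJ)/def2-SVP to ωB97X-D/def2-TZVP//B3LYP-D3(BJ)/def2-SVP raises the barrier, counted from the separated molecules, by 8.8 kcal/mol.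

The medium is what remains. For toluene, going from the gas phase to a conductor-like polarizable continuum model of toluene at B3LYP-D3(BJ)/def2-SVP, in electronic energy, raises the barrier, counted from the separated molecules, by 1.1 kcal/mol. For acetonitrile, going from the gas phase to a conductor-like polarizable continuum model of acetonitrile at B3LYP-D3(BJ)/def2-SVP, in electronic energy, raises the barrier, counted from the separated molecules, by 1.9 kcal/mol.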